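Which bonds change in this ring with its cyanomethyl side chain, and how high is the barrier?

Take the groups at the reacting atoms from the drawing: `N#CC[C:9]1=[CH:6][CH:7]=[CH:3]C[CH2:2]1>>N#CC[C:9]1=[CH:2]C[CH2:3][CH:7]=[CH:6]1`. The step drawn here, read from left to right, is a [1,5]-sigmatropic hydrogen shift.

The reactant is a six-membered carbon ring with two double bonds, and a single bond links them. C9-C6 and C7-C3 are the double bonds, and C6-C7 is the single bond between them. C9 carries the one substituent of the ring, a methylene group that ends in a cyano group. C6, C7 and C3 each bear one hydrogen. C2 is a ring methylene: it bears two hydrogens, and one of them is H2. On one side C2 is bonded to C9. On the other side it is bonded to the remaining ring carbon, an unlabelled methylene that is also bonded to C3. So C2 and C3 are the two neighbours of that methylene, and the side chain stands on the carbon next to C2, at one end of the diene.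

Now the changes. H2-C2 breaks and H2-C3 forms. In the ring, C2-C9 rises to a double bond and C6-C7 rises to a double bond, while C9-C6 drops to a single bond and C7-C3 drops to a single bond. The side chain and the hydrogens on C6 and C7 stay bonded as they are.

What is new in the product is a diene that runs from C2 through C9 and C6 to C7, with the side chain on an inner carbon of it, and a methylene at C3 that holds H2.

B3LYP-D3(BJ)/def2-SVP for energies, geometries and harmonic frequencies alike, an ideal gas at 298.15 K and 1 atm; in this class one molecule passes through the saddle point, and barriers count from the reactant at its lowest located minimum. A Gibbs free energy of activation adds to the electronic barrier the changes in zero-point energy, thermal enthalpy and, times minus the temperature, entropy. A correction of -4.8 kcal/mol leads from 44.7 kcal/mol in electronic energy to 39.9 kcal/mol in free energy. By itself the entropy term is -1.0 kcal/mol: on one molecule's way to the saddle point, translation and nearly all rotation stay as they were. Four in five of 610 counted reactions of the class show a correction from -2.9 kcal/mol to -1.1 kcal/mol, median -1.9 kcal/mol; here it lies under that range. A margin of 1.0 kcal/mol around the electronic barrier less 1.9 kcal/mol took in at least four in five of these reactions: keep it for a further reaction. Here: 42.8 kcal/mol with the median correction, 39.9 kcal/mol by the calculation: 2.9 kcal/mol apart, outside the margin.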